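The bonds to be made and broken are read from the labels of the reaction as drawn: `C[c:4]1[cH:3][cH:2]c(=O)o[cH:7]1.c1coc([C:5]#[CH:1])n1>>C[C:4]1=[CH:3][C@H:2]2C(=O)O[C@@H:7]1[C:5](c1ncco1)=[CH:1]2`. The step drawn here, read from left to right, is a Diels-Alder reaction of a 2-pyrone with an alkyne. C2-C1 and C7-C5 are the new bonds, and each joins a ring carbon of the pyrone to a carbon of the alkyne. No two atoms bonded on the left are parted on the right. The pyrone `C[c:4]1[cH:3][cH:2]c(=O)o[cH:7]1` is a six-membered ring of five carbons and one oxygen, with a carbonyl carbon next to that oxygen. C2 carries one hydrogen and is bonded to the carbonyl carbon, C7 carries one hydrogen and is bonded to the ring oxygen, and C4 bears a methyl group. The alkyne `[CH:1]#[C:5]c1ncco1` has a hydrogen on C1, while C5 bears an oxazole ring, attached through the ring carbon between its oxygen and its nitrogen. The product `C[C:4]1=[CH:3][C@@H:2]2[CH:1]=[C:5](c3ncco3)[C@H:7]1OC2=O` is a bicyclic lactone with C2 and C7 as its bridgeheads, linked by three bridges: C3 and C4, C1 and C5, and the ester group. C2-C3 drops to a single bond, C4-C7 drops to a single bond, and C3-C4 rises to a double bond. C1-C5, a triple bond in the alkyne, stands as a double bond in the product. C2 and C7 each have four single bonds in the product, one of them to hydrogen. The methyl group sits on a doubly bonded carbon, C4, and the oxazole ring sits on another, C5. All energies are electronic energies in the gas phase; both levels are run on one set of geometries, from B3LYP-D3(BJ)/def2-SVP; reaction energies are differences between the separate, relaxed molecules of the two sides. For this step the calculation gives a reaction energy of -42.8 kcal/mol at M06-2X/def2-TZVP and of -47.4 kcal/mol at ωB97M-V/def2-TZVP; the shift is -4.6 kcal/mol. For this class (389 counted steps), the same change of level shifts the reaction energy by -4.9 kcal/mol in the median, by -5.9 kcal/mol to -4.3 kcal/mol in eight of ten; among those counted, this step lies inside that span. As to a further step of the class, the reaction energy at ωB97M-V/def2-TZVP is estimated as the one at M06-2X/def2-TZVP less 4.9 kcal/mol, with a margin of 1.0 kcal/mol, that span's farthest reach from its median; such a margin covers the move from one level to the other and says nothing of the error left at the second. This step by the rule: -42.8 kcal/mol less 4.9 kcal/mol comes to -47.7 kcal/mol, where ωB97M-V/def2-TZVP gives -47.4 kcal/mol, a gap of 0.3 kcal/mol, inside the margin.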